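A: In `CC(C)[C-:9]([N+:4]#[C:5]C)[C:3](C)=[O:2]>>CC(C)[c:9]1[n:4][c:5](C)[o:2][c:3]1C`, C5-O2 is the one bond that has to form, and the drawing has none that breaks.

B: What else has to change between the two sides?

A: C3-O2 drops to a single bond, and C9-C3 gains double-bond character. C5-N4, a triple bond on the left, ends up inside the ring. The formal charges drawn on C9 and N4 are gone on the right.

B: What do these atoms carry?

A: C5 carries a methyl group, and so does C3. The isopropyl group stays on C9. O2 begins as the carbonyl oxygen on C3. The new ring holds O2, C3, C9, N4 and C5.

A: The step drawn here, read from left to right, is a ring closure of a C-acyl nitrile ylide to an oxazole.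

B: The product has a five-membered ring, then. What is open? How high is the saddle point on the way there? Does that height stay one number when the kind of energy changes? And from which minimum does the count start?

A: Take the convention first: unless something else is named, an energy here is an electronic energy at ωB97M-V/def2-TZVP on geometries from B3LYP-D3(BJ)/def2-SVP in the gas phase, and a barrier is counted from the reactant at its lowest located minimum. That convention gives the step a barrier in electronic energy above the reactant at its lowest located minimum at ωB97M-V/def2-TZVP//B3LYP-D3(BJ)/def2-SVP in the gas phase that comes to 3.1 kcal/mol.

B: That is the bare electronic energy. Go on to the zero-point energy.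

A: The step has a barrier in electronic energy with zero-point energy above the reactant at its lowest located minimum at ωB97M-V/def2-TZVP//B3LYP-D3(BJ)/def2-SVP in the gas phase that comes to 2.8 kcal/mol.

B: Enthalpy?

A: Here the step shows a barrier in enthalpy above the reactant at its lowest located minimum at ωB97M-V/def2-TZVP//B3LYP-D3(BJ)/def2-SVP in the gas phase that comes to 2.3 kcal/mol.

B: And free energy, with every vibration harmonic?

A: The calculation puts a barrier in free energy (harmonic, 1 atm) above the reactant at its lowest located minimum at ωB97M-V/def2-TZVP//B3LYP-D3(BJ)/def2-SVP in the gas phase that comes to 3.8 kcal/mol on the step.

B: What changes with the low modes after Grimme?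

A: Each vibration's entropy then lies between that of a harmonic oscillator and that of a free rotor, the softer the vibration the closer to the rotor, while zero-point energy and enthalpy stay harmonic. That treatment yields a barrier in free energy (low modes after Grimme, 1 atm) above the reactant at its lowest located minimum at ωB97M-V/def2-TZVP//B3LYP-D3(BJ)/def2-SVP in the gas phase that comes to 3.3 kcal/mol.

B: And the standard state?

A: The harmonic treatment then has a barrier in free energy (harmonic, 1 M) above the reactant at its lowest located minimum at ωB97M-V/def2-TZVP//B3LYP-D3(BJ)/def2-SVP in the gas phase that comes to 3.8 kcal/mol. The treatment after Grimme has a barrier in free energy (low modes after Grimme, 1 M) above the reactant at its lowest located minimum at ωB97M-V/def2-TZVP//B3LYP-D3(BJ)/def2-SVP in the gas phase that comes to 3.3 kcal/mol.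

B: Is the lowest minimum of the reactant also the start of the path?

A: The path begins at a minimum of its own. The calculation finds a barrier in electronic energy above the minimum at the reactant end of the path at ωB97M-V/def2-TZVP//B3LYP-D3(BJ)/def2-SVP in the gas phase that comes to 1.3 kcal/mol.

B: Where does the step lead?

A: The ring closure ends with a reaction energy of -44.3 kcal/mol in electronic energy between the minima at the two ends of the path at B3LYP-D3(BJ)/def2-SVP in the gas phase. The same path has a reaction energy of -52.5 kcal/mol in electronic energy between the minima at the two ends of the path at ωB97M-V/def2-TZVP//B3LYP-D3(BJ)/def2-SVP in the gas phase.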